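In the diene `C/[CH:3]=[CH:1]\[CH:2]=[CH2:6]` a methyl group sits on C3, at one end of the diene, while the other end, C6, is a methylene carbon with no substituent. The inner carbons C1 and C2 each bear one hydrogen. In the aldehyde `CCC[CH:5]=[O:4]` the carbonyl carbon C5 bears a propyl group and one hydrogen, and its oxygen is O4. The reaction as drawn is `C/[CH:3]=[CH:1]\[CH:2]=[CH2:6].CCC[CH:5]=[O:4]>>CCC[C@@H:5]1[CH2:6][CH:2]=[CH:1][C@H:3](C)[O:4]1`. As drawn, from left to right, this step is a hetero-Diels-Alder reaction of a diene with a heterodienophile.

Reading the two sides, C6-C5 forms and C3-O4 forms, and these two new bonds close a ring of six atoms in the product `CCC[C@@H:5]1[CH2:6][CH:2]=[CH:1][C@H:3](C)[O:4]1`: O4, C3, C1, C2, C6, C5. C5-O4 drops to a single bond, C6-C2 and C1-C3 drop to single bonds, and C2-C1 rises to a double bond. The methyl group stays on C3 and the propyl group on C5, so both ring carbons bonded to O4 carry a substituent.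

The saddle point between the two sides was optimised at B3LYP-D3(BJ)/def2-SVP in the gas phase, as were the minima on both sides. At this saddle point the reacting atoms form a ring of six atoms, and the shape is exo, with propyl as the reference group. Other levels enter as single points on those geometries. How high does this saddle point stand, and how far does that number differ from one level to the next? Here the level is B3LYP-D3(BJ)/def2-SVP in the gas phase, energies are told in electronic energy and a barrier is measured from the separated molecules, save where something else is named. Two single-point levels stand beside it. From B3LYP-D3(BJ)/def2-SVP to M06-2X/6-311+G(d,p)//B3LYP-D3(BJ)/def2-SVP the barrier, counted from the separated molecules, rises by 4.8 kcal/mol; both barriers are in electronic energy in the gas phase. For the other single-point level, from B3LYP-D3(BJ)/def2-SVP to ωB97X-D/def2-SVP//B3LYP-D3(BJ)/def2-SVP the barrier, counted from the separated molecules, rises by 4.1 kcal/mol; both barriers are in electronic energy in the gas phase.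

The barriers themselves come next. The calculation finds a barrier of 25.2 kcal/mol in electronic energy above the separated molecules at B3LYP-D3(BJ)/def2-SVP in the gas phase. Next stands a barrier of 30.0 kcal/mol in electronic energy above the separated molecules at M06-2X/6-311+G(d,p)//B3LYP-D3(BJ)/def2-SVP in the gas phase. Beside these stands a barrier of 29.3 kcal/mol in electronic energy above the separated molecules at ωB97X-D/def2-SVP//B3LYP-D3(BJ)/def2-SVP in the gas phase.

Now the reaction energies, in the same order of levels. The step comes out with a reaction energy of -27.4 kcal/mol in electronic energy between the separate, relaxed molecules of the two sides at B3LYP-D3(BJ)/def2-SVP in the gas phase. Next stands a reaction energy of -29.9 kcal/mol in electronic energy between the separate, relaxed molecules of the two sides at M06-2X/6-311+G(d,p)//B3LYP-D3(BJ)/def2-SVP in the gas phase. Last comes a reaction energy of -33.0 kcal/mol in electronic energy between the separate, relaxed molecules of the two sides at ωB97X-D/def2-SVP//B3LYP-D3(BJ)/def2-SVP in the gas phase.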